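`CC/[N:2]=[C:7](\C)[N:3](C)[C:8](C)=O`

The bond C8-N2 has to form and the bond C8-N3 has to break in the reaction `CC/[N:2]=[C:7](\C)[N:3](C)[C:8](C)=O>>CC[N:2](/[C:7](C)=[N:3]/C)[C:8](C)=O`. As drawn, from left to right, this step is a 1,3-shift of an acyl group between the two nitrogens of an amidine. The reactant is built around C7, a carbon that carries a methyl group and stands between the two nitrogens. N2 bears an ethyl group and is joined to C7 by a double bond, so it has two neighbours: the ethyl carbon and C7. N3 is joined to C7 by a single bond and bears a methyl group and an acetyl group, so it has three carbon neighbours. The carbonyl carbon of that acetyl group is C8, which carries a methyl group and a doubly bonded oxygen and has N3 as its one nitrogen neighbour. Neither nitrogen carries a hydrogen. The two nitrogens are told apart by their substituents as drawn, ethyl on N2 and methyl on N3. The ethyl group, both methyl groups on C7 and N3, and the carbon-oxygen double bond of the acetyl group are drawn alike on both sides of the arrow. Reactant and product are isomers. C8-N3 breaks and C8-N2 forms, so the acetyl group passes from one nitrogen to the other. C7 remains bonded to both nitrogens: N3-C7 rises to a double bond and C7-N2 drops to a single bond. In the product, N2 bears the ethyl group, the acetyl group and C7 through three single bonds, and N3 bears its methyl group and a double bond to C7. In this class one molecule passes through the saddle point; level, geometries and harmonic frequencies: B3LYP-D3(BJ)/def2-SVP, gas phase; both barriers count from the reactant at its lowest located minimum. Vibrations keep half a quantum each even at absolute zero: the zero-point energy; its change on the way to the saddle point goes into the barrier. This reaction's barrier: 30.3 kcal/mol in electronic energy, 28.3 kcal/mol with zero-point energy; the correction is -2.0 kcal/mol. Four in five of 59 counted reactions of the class show a correction from -2.0 kcal/mol to -1.4 kcal/mol, median -1.7 kcal/mol. A margin of 0.3 kcal/mol around the electronic barrier less 1.7 kcal/mol took in at least four in five of these reactions: keep it for a further reaction. For this reaction the median correction gives 28.6 kcal/mol, the computed barrier 28.3 kcal/mol: a gap of 0.3 kcal/mol, inside the margin.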